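`F[C:2](=[CH2:8])/[CH:5]=[CH:4]\[CH3:1]`

You have H1-C8 to make and H1-C1 to break, and you can find both atoms in the reaction as drawn: `F[C:2](=[CH2:8])/[CH:5]=[CH:4]\[CH3:1]>>F/[C:2]([CH3:8])=[CH:5]/[CH:4]=[CH2:1]`. The step drawn here, read from left to right, is a [1,5]-sigmatropic hydrogen shift.

What are you looking at on the left? A chain of five carbons, C8, C2, C5, C4 and C1, with C2-C8 and C4-C5 drawn as double bonds and C2-C5 as the single bond between them: a diene carrying one fluorine. Where does the fluorine sit? On C2, which also bears C8 and C5 and has no hydrogen of its own. The fluorine is the one atom in the molecule besides carbon and hydrogen. C8 is a methylene end with two hydrogens. C5 and C4 bear one hydrogen each. C1 is a methyl group, and H1 is one of its three hydrogens. The C4-C5 double bond is drawn cis, with C2 and C1 on one side of it.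

Which other bonds change? Four along the carbon chain. C1-C4 rises to a double bond. C2-C5 rises to a double bond. C4-C5 drops to a single bond. C2-C8 drops to a single bond.

And what is new on the right? C8 is a methyl group holding the former H1, and C1 is a methylene end. The new C2-C5 double bond has the fluorine and C8 on C2, drawn with C8 cis to C4 and the fluorine trans to C4.

Electronic energies in the gas phase, barriers from the reactant at its lowest located minimum; both levels on geometries from B3LYP-D3(BJ)/def2-SVP. At M06-2X/def2-TZVP this step's barrier is 38.4 kcal/mol, at ωB97M-V/def2-TZVP 38.2 kcal/mol: a move by -0.2 kcal/mol. Its class, 502 steps computed alike, has a median of +0.2 kcal/mol for that change, with eight of ten from -0.4 kcal/mol to +1.0 kcal/mol: this step lies inside that span. Between M06-2X/def2-TZVP and ωB97M-V/def2-TZVP the class's median move is small, +0.2 kcal/mol: on a next step of this class computed alike it is the allowance that counts: 0.8 kcal/mol around the barrier at M06-2X/def2-TZVP with the median added, as in eight of ten or more of these steps. For this step too the sum came within the allowance: 38.6 kcal/mol, 0.4 kcal/mol from its barrier at ωB97M-V/def2-TZVP.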